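`[H]/[N:4]=[C:6](\C)[O:1][C:7](N)=O`

A methyl group sits on C6, and a carbonyl oxygen and an amino group sit on C7, in the step `[H]/[N:4]=[C:6](\C)[O:1][C:7](N)=O>>C[C:6]([NH:4][C:7](N)=O)=[O:1]`. The class of this step gathers steps that start from one molecule, drawn from two public data sets and recomputed alike, in each of which, as here, a carbon-nitrogen bond forms, a carbon-oxygen bond breaks, a carbon-oxygen single bond becomes a double bond and a carbon-nitrogen double bond becomes a single bond. In the steps of one class the same bonds change and the same ones share an atom; the members have at most 9 non-hydrogen atoms. The reactant is an open chain in which O1 bridges C6 and C7 through two single bonds. C6 has three neighbours, the methyl carbon, N4 and O1, and its bond to N4 is drawn double. N4 stands at the end of the chain, with C6 and one hydrogen as its neighbours. C7 also has three neighbours, and O1 is the one of them that links it to the rest of the molecule. Along the chain N4 and C7 are separated by C6 and O1. The step joins these two atoms: C7-N4 forms and C7-O1 breaks, and the carbamoyl unit passes from O1 to N4 within the one molecule. C6-O1 rises to a double bond and C6-N4 drops to a single bond. At the saddle point the reacting atoms N4, C6, O1 and C7 form a ring of four atoms. The product is acetylurea: O1 is now the carbonyl oxygen of C6, and N4, with its hydrogen, is the new nitrogen bridge between C6 and C7. Electronic energies in the gas phase, barriers from the minimum at the reactant end of the path; both levels on geometries from B3LYP-D3(BJ)/def2-SVP. This step's barrier is 34.8 kcal/mol at M06-2X/def2-TZVP and 31.9 kcal/mol at ωB97M-V/def2-TZVP: it moves by -2.9 kcal/mol. That move has a median of -2.9 kcal/mol in its class (50 steps computed alike) and runs from -4.6 kcal/mol to -2.2 kcal/mol in eight of ten: this step lies inside that span. For a next step of this class computed alike: add the class's median to the barrier at M06-2X/def2-TZVP and allow for 1.7 kcal/mol: in eight of ten or more of these steps the sum lay that near the barrier at ωB97M-V/def2-TZVP. This step's own barriers, 34.8 kcal/mol at M06-2X/def2-TZVP and 31.9 kcal/mol at ωB97M-V/def2-TZVP, differ by 2.9 kcal/mol; the class's median added gives a sum of 31.9 kcal/mol, 0.0 kcal/mol away: within the allowance. This step is itself among the 50 steps counted.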